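Let us take the step as drawn: `[H]/N=[C:7](\[C:1](C)=[CH:8]/C)[NH:9]O>>[H]/N=[C:7]1\[C-:1](C)[C@H:8](C)[N@H+:9]1O`. The steps of one class all share one pattern of changing bonds between the same elements; in this step a carbon-nitrogen bond forms and a carbon-carbon double bond becomes a single bond; the members are steps that start from one molecule, taken from a public data set and computed anew. For the class it counts which bonds change and which of them share an atom, nothing else in the molecule; no member has more than 10 non-hydrogen atoms.

Start with the groups on and next to the reacting atoms. What sits on C7? You see an imino group, doubly bonded to C7, and two single bonds, one to C1 and one to N9. And on N9? It carries one hydrogen and a hydroxy group. C1 bears a methyl group and stands in a double bond to C8, and C8 bears one hydrogen and a second methyl group. The reactant is neutral and has no ring.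

Where does the new bond go? N9 is the atom that bonds to C8: N9-C8 forms, and C1-C8 drops to a single bond. At the saddle point the reacting atoms form a ring of four atoms.

What is new in the product? You now have a closed ring running through C7, C1, C8 and N9. C1 bears a formal negative charge. N9 bears a formal positive charge and is bonded to both C7 and C8. C8 and N9 are drawn as stereocentres.

On geometries from B3LYP-D3(BJ)/def2-SVP throughout: electronic energies in the gas phase, with barriers from the minimum at the reactant end of the path. This step's barrier is 68.1 kcal/mol at M06-2X/def2-TZVP and 66.8 kcal/mol at ωB97M-V/def2-TZVP: it moves by -1.3 kcal/mol. In its class, 96 steps computed alike, the same change comes to -1.2 kcal/mol in the median and to between -2.0 kcal/mol and 0.0 kcal/mol in eight of ten: this step lies inside that span. What carries over to a next step computed alike is the barrier at M06-2X/def2-TZVP plus the class's median, with an allowance of 1.2 kcal/mol, as an estimate of the barrier at ωB97M-V/def2-TZVP: the sum lay that near in eight of ten or more of the steps counted. This step itself: 68.1 kcal/mol at M06-2X/def2-TZVP against 66.8 kcal/mol at ωB97M-V/def2-TZVP, 1.3 kcal/mol apart; with the median added 66.9 kcal/mol, 0.1 kcal/mol apart: within the allowance. This step is one of the 96 steps counted.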